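The bonds that have to be made and broken are read from the labels of `CC[C:8](=[CH2:3])[CH:7]=[O:6].C1C[CH:2]=[CH:9]O1>>CC[C:8]1=[CH:7][O:6][C@@H:9]2OCC[C@@H:2]2[CH2:3]1`. C3-C2 and O6-C9 are the two bonds that form, and none of the bonds drawn on the left is lost outright. Of the two molecules on the left, `[CH2:3]=[C:8]([CH:7]=[O:6])CC` is an open-chain unsaturated aldehyde: C3 is a methylene end, double-bonded to C8, and C8 is joined by a single bond to C7, the aldehyde carbon, which carries the double bond to O6. The four atoms C3, C8, C7 and O6 thus make up a chain with a double bond at each end. The other molecule, `[CH:2]1=[CH:9]OCC1`, is a five-membered ring of four carbons and one oxygen, with its one double bond at C2-C9. As drawn, from left to right, this step is a hetero-Diels-Alder reaction of a heterodiene with an alkene.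

Along the chain of four atoms, C3-C8 drops to a single bond, C8-C7 rises to a double bond, and C7-O6 drops to a single bond. In the ring, C2-C9 drops to a single bond. The product, `CC[C:8]1=[CH:7][O:6][C@@H:9]2OCC[C@@H:2]2[CH2:3]1`, holds a new six-membered ring made of C3, C8, C7, O6, C9 and C2, and this ring shares C2-C9 with the five-membered ring that the alkene brings along.

The reacting atoms carry different groups. C8 bears an ethyl group, and that group stays on C8, now at one end of the new double bond. C3 bears two hydrogens and nothing else, and C7 bears one hydrogen. On the alkene, C2 and C9 each bear one hydrogen. C2 is joined to a methylene group of the ring, and C9 is joined to the ring oxygen. O6 therefore becomes bonded to a carbon that already holds an oxygen, and C9 in the product stands between two oxygens, O6 and the ring oxygen. C2 and C9 are the two stereocentres drawn in the product. At the saddle point the reacting atoms form a ring of six atoms, and the transition state has the exo shape.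

Counted from the complex of the two partners, the energies are electronic, at B3LYP-D3(BJ)/def2-SVP in the gas phase; how far a bond has come is measured by the share made of its change in Wiberg bond order from end to end of the path. 17.7 kcal/mol up to the saddle point, -26.2 kcal/mol from end to end of the path. The saddle point in numbers: C3-C2 2.04 Å (bond order 0.47) and O6-C9 2.34 Å (bond order 0.19). On the mean the two forming bonds have come 34% of their way at the saddle point; the 165 steps of its class computed alike show a median of 35%, eight of ten between 28% and 42%: this step lies inside that span. Cut in two at their median reaction energy, -29.0 kcal/mol, these steps part so: the more downhill half has its saddle points at a median of 30%, the other half at 39%: in this class the bonds have come less far at the saddle points of the more downhill steps; this step is of the less downhill half. Beside two other classes computed alike, from the most downhill on, each with its median reaction energy and the median of how far the bonds have come at its saddle points: 145 steps of the kind a 1,3-dipolar cycloaddition of an azide to an alkyne: -66.6 kcal/mol, 22%; this step's own class, 165 steps: -29.0 kcal/mol, 35%; 42 steps of the kind a Chugaev elimination: +2.6 kcal/mol, 45%. Over the steps of this step's class the bond in C3-C2's place is the further along at the saddle point in 63 of every 100, the one in O6-C9's place in 0; in 37 the two are level or no call can be made; in this step C3-C2 is the further along. A next step of this step's class has 7 points to allow for around the class's median: eight of ten or more of its steps keep within that; less far the more downhill that next step is.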